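`Cl[C:2]1=[CH:8][C@H:6](c2ccccc2)[N:7]=[N:1][CH2:4]1`

Two bonds have to break in this reaction, C6-N7 and C4-N1, and no new link between atoms is made. The rest is a change of bond order along the ring. C6-C8 rises to a double bond, C2-C4 rises to a double bond, and C8-C2 drops to a single bond, while the double bond N1-N7 becomes the triple bond of the nitrogen molecule.

Take the chloro member as the model: `Cl[C:2]1=[CH:8][C@H:6](c2ccccc2)[N:7]=[N:1][CH2:4]1>>Cl[C:2](/[CH:8]=[CH:6]\c1ccccc1)=[CH2:4].[N:7]#[N:1]`. The starting material, `Cl[C:2]1=[CH:8][C@H:6](c2ccccc2)[N:7]=[N:1][CH2:4]1`, is a six-membered ring holding two neighbouring nitrogen atoms, with a phenyl group on C6. It comes apart into the open-chain diene `[CH2:4]=[C:2](Cl)/[CH:8]=[CH:6]\c1ccccc1` and `N#N`. Reading the product against the ring, C2 is now an inner carbon of the diene. It carries C4 as a methylene end, and C8 links it to C6, which still holds the phenyl group.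

All six members share this ring, the phenyl group on C6 and the same six bond changes. What differs is the group on C2. That carbon is one end of the ring double bond. It is bonded directly to C4, which carries one of the breaking bonds, and it reaches C6, which carries the other, through C8. As drawn, the six fall into three sets. In the chloro, bromo and fluoro members a halogen atom is attached to C2. In the propanoyl and formyl members C2 carries a carbonyl carbon, and a carbon-oxygen double bond stands next to the ring double bond. The methyl member has a plain saturated carbon on C2.

How high is the climb to the transition state for these six, and how much does the group on C2 move it? And which other quantity changes from member to member along with the barrier?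

Barriers are counted from the reactant at its lowest located minimum; unless something else is named they are given in electronic energy, in the gas phase, at ωB97M-V/def2-TZVP//B3LYP-D3(BJ)/def2-SVP. Starting with a halogen on C2, the calculation gives a barrier of 13.7 kcal/mol in electronic energy above the reactant at its lowest located minimum at ωB97M-V/def2-TZVP//B3LYP-D3(BJ)/def2-SVP in the gas phase for the chloro member. Next, a carbonyl group and a second halogen go side by side: the barrier in electronic energy above the reactant at its lowest located minimum at ωB97M-V/def2-TZVP//B3LYP-D3(BJ)/def2-SVP in the gas phase for the propanoyl member, 12.7 kcal/mol, and that for the bromo member, 13.6 kcal/mol, are about the same. The other carbonyl member comes with a barrier of 12.2 kcal/mol in electronic energy above the reactant at its lowest located minimum at ωB97M-V/def2-TZVP//B3LYP-D3(BJ)/def2-SVP in the gas phase for the formyl member. Turning to the plain saturated carbon on C2, the highest barrier in electronic energy above the reactant at its lowest located minimum at ωB97M-V/def2-TZVP//B3LYP-D3(BJ)/def2-SVP in the gas phase in the series is 14.8 kcal/mol, for the methyl member. That leaves the third halogen, with a barrier of 13.0 kcal/mol in electronic energy above the reactant at its lowest located minimum at ωB97M-V/def2-TZVP//B3LYP-D3(BJ)/def2-SVP in the gas phase for the fluoro member. Across the six, the values span a range of 2.6 kcal/mol between the lowest and the highest value of the barrier in electronic energy above the reactant at its lowest located minimum at ωB97M-V/def2-TZVP//B3LYP-D3(BJ)/def2-SVP in the gas phase in the series.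

Does the reaction energy change along with the barrier? Here one member from each set will do, for the whole change from ring to diene and nitrogen. The halogen set is represented by a reaction energy of -36.2 kcal/mol in electronic energy between the separate, relaxed molecules of the two sides at ωB97M-V/def2-TZVP//B3LYP-D3(BJ)/def2-SVP in the gas phase for the chloro member. From the carbonyl set comes a reaction energy of -35.9 kcal/mol in electronic energy between the separate, relaxed molecules of the two sides at ωB97M-V/def2-TZVP//B3LYP-D3(BJ)/def2-SVP in the gas phase for the formyl member. The plain saturated carbon brings a reaction energy of -34.5 kcal/mol in electronic energy between the separate, relaxed molecules of the two sides at ωB97M-V/def2-TZVP//B3LYP-D3(BJ)/def2-SVP in the gas phase for the methyl member.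

Now to the ring at the saddle point itself, where the bonds are on their way to changing. By bond order is meant the Wiberg bond order in the IAO basis, at B3LYP-D3(BJ)/def2-SVP. How far has the ring come apart when the top of the climb is reached? In the calculation, the transition state is early in all six members. One member from each set gives the size of it. On average the two breaking bonds stand at 38% of their change in bond order at the transition state of the chloro member. On average the two breaking bonds stand at 34% of their change in bond order at the transition state of the formyl member. On average the two breaking bonds stand at 39% of their change in bond order at the transition state of the methyl member.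

A chemist drawing this ring opening wants to know about the two sides of the ring separately. Do the two breaking bonds stretch evenly, or does the ring open more on one side, and does the answer depend on the set? Look at the distances. In the halogen set, C4-N1 at the transition state of the chloro member, 1.72 Å, is shorter than C6-N7, 1.95 Å; C6-N7 at the transition state of the bromo member, 1.95 Å, is longer than C4-N1, 1.72 Å; C4-N1 at the transition state of the fluoro member, 1.76 Å, is shorter than C6-N7, 1.90 Å. With a carbonyl group on C2, C6-N7 at the transition state of the propanoyl member, 1.99 Å, is longer than C4-N1, 1.67 Å, and C4-N1 at the transition state of the formyl member, 1.64 Å, is shorter than C6-N7, 1.99 Å. With the plain saturated carbon on C2, C6-N7 at the transition state of the methyl member, 1.97 Å, is longer than C4-N1, 1.74 Å.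

How evenly do the two bonds change, once all six are put on one scale? In rising order of the synchronicity at the transition state: the formyl member, 0.66, and the propanoyl member, 0.70, about the same; the bromo member, 0.81, and the chloro member, 0.81, and the methyl member, 0.82, about the same; the fluoro member, 0.88.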